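What can be read off the drawing before any energy is asked for? The reaction as drawn is `CC[N:4]=[N+:8]=[N-:3].CN(C)/[CH:9]=[CH:2]/C#N>>CC[N:4]1[N:8]=[N:3][C@@H:9](N(C)C)[C@@H:2]1C#N`. The ethyl group sits on N4, N8 stands in the middle of the azide, and N3 is its bare end. On the alkene the dimethylamino group sits on C9 and the cyano group on C2. Two bonds form, N4-C2 and N3-C9. The product carries a five-membered ring.

As drawn, from left to right, this step is a 1,3-dipolar cycloaddition of an azide to an alkene.

How high should the climb be? The forecaster reasoned that the dimethylamino group and the cyano group would polarise the alkene strongly. That polarisation should narrow the gap between the interacting orbitals and should bring the barrier below that of an azide adding to a plain alkene. The forecaster argued that an alkyl azide would remain a reluctant dipole. And where should the step end? The forecaster reasoned that pi bonds would be traded for sigma bonds. It expected the azide to give up its cumulated dipole stabilization and the step to run clearly downhill.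

What has to be fixed before a barrier means anything? Energies are given in electronic energy at ωB97M-V/def2-TZVP//B3LYP-D3(BJ)/def2-SVP in the gas phase and a barrier is counted from the separated molecules, unless something else is named. The calculation gives a barrier of 25.8 kcal/mol at ωB97M-V/def2-TZVP//B3LYP-D3(BJ)/def2-SVP in the gas phase, in electronic energy, above the separated molecules. The blind forecast of 21.0 kcal/mol for the barrier in electronic energy above the separated molecules at ωB97M-V/def2-TZVP//B3LYP-D3(BJ)/def2-SVP in the gas phase was 4.8 kcal/mol too low.

What does zero-point energy do to that figure? The step stands at a barrier of 26.6 kcal/mol at ωB97M-V/def2-TZVP//B3LYP-D3(BJ)/def2-SVP in the gas phase, in electronic energy with zero-point energy, above the separated molecules. And enthalpy? Here the saddle point shows a barrier of 25.9 kcal/mol at ωB97M-V/def2-TZVP//B3LYP-D3(BJ)/def2-SVP in the gas phase, in enthalpy, above the separated molecules. Free energy is the next question, and the calculation has a barrier of 40.0 kcal/mol at ωB97M-V/def2-TZVP//B3LYP-D3(BJ)/def2-SVP in the gas phase, in free energy (harmonic, 1 atm), above the separated molecules. The treatment of low modes after Grimme gives each vibration an entropy between that of a harmonic oscillator and that of a free rotor, closer to the rotor the softer the vibration, while zero-point energy and enthalpy stay harmonic. That treatment yields a barrier of 40.4 kcal/mol at ωB97M-V/def2-TZVP//B3LYP-D3(BJ)/def2-SVP in the gas phase, in free energy (low modes after Grimme, 1 atm), above the separated molecules. What of the standard state? The harmonic count then comes to a barrier of 38.1 kcal/mol at ωB97M-V/def2-TZVP//B3LYP-D3(BJ)/def2-SVP in the gas phase, in free energy (harmonic, 1 M), above the separated molecules. The low-mode count comes to a barrier of 38.5 kcal/mol at ωB97M-V/def2-TZVP//B3LYP-D3(BJ)/def2-SVP in the gas phase, in free energy (low modes after Grimme, 1 M), above the separated molecules.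

From where does the count start, the separated molecules or their complex? Counted from the complex of the two partners the barrier in electronic energy at B3LYP-D3(BJ)/def2-SVP in the gas phase is 8.1 kcal/mol higher than counted from the separated molecules. Keep basis-set superposition in mind: with a double-zeta basis, partners that sit close use each other's basis functions, so the complex and the saddle point both come out a few kcal/mol too low relative to the separated molecules. And the climb from that complex itself? The saddle point lies at a barrier of 31.8 kcal/mol at ωB97M-V/def2-TZVP//B3LYP-D3(BJ)/def2-SVP in the gas phase, in electronic energy, above the complex of the two partners. In free energy the same zero yields a barrier of 35.6 kcal/mol at ωB97M-V/def2-TZVP//B3LYP-D3(BJ)/def2-SVP in the gas phase, in free energy (harmonic, 1 atm), above the complex of the two partners.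

Where does the step lead? The step delivers a -18.7 kcal/mol reaction energy at ωB97M-V/def2-TZVP//B3LYP-D3(BJ)/def2-SVP in the gas phase, in electronic energy, between the separate, relaxed molecules of the two sides. The blind forecast of -30.0 kcal/mol for the reaction energy in electronic energy between the separate, relaxed molecules of the two sides at ωB97M-V/def2-TZVP//B3LYP-D3(BJ)/def2-SVP in the gas phase was 11.3 kcal/mol too low. The path shows a -12.1 kcal/mol reaction energy at ωB97M-V/def2-TZVP//B3LYP-D3(BJ)/def2-SVP in the gas phase, in electronic energy, between the minima at the two ends of the path. The path also has a -4.7 kcal/mol reaction energy at B3LYP-D3(BJ)/def2-SVP in the gas phase, in electronic energy, between the minima at the two ends of the path.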